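Look at the step on the board, class: `C[C:4]1=[N+:3]([O-:9])CCC1.CC(=O)[C:2](C)=[CH2:1]>>CC(=O)[C@:2]1(C)[C@:4]2(C)CCC[N:3]2[O:9][CH2:1]1`.

Which bonds have to be made? Two bonds form, C4-C2 and O9-C1. And which have to be broken? No atom leaves here, and both partners stay whole. Instead, C4-N3 drops to a single bond, and C2-C1 drops to a single bond. Now read the partners. In `C[C:4]1=[N+:3]([O-:9])CCC1`, C4 carries a methyl group and sits in a five-membered ring with N3; N3 bears a formal positive charge and O9 a formal negative one. In `[CH2:1]=[C:2](C)C(C)=O`, C2 carries a methyl group and an acetyl group, and C1 is the methylene end. What do you get? You get `CC(=O)[C@@:2]1(C)[CH2:1][O:9][N:3]2CCC[C@:4]21C`, where C2, C4, N3, O9 and C1 make a new five-membered ring.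

The step drawn here, read from left to right, is a 1,3-dipolar cycloaddition of a nitrone to an alkene.

The saddle point and the minima on both sides were optimised at B3LYP-D3(BJ)/def2-SVP, and every other level you meet today is a single point on those geometries. At the saddle point the reacting atoms form a ring of five atoms, in the endo arrangement, with the acetyl carbonyl group s-cis to the reacting C2-C1 double bond. So what is open? How high is the barrier at each level, and how far does each value stand from that of the geometry's own level?

The level is B3LYP-D3(BJ)/def2-SVP in the gas phase, the energies are given in electronic energy and a barrier is counted from the separated molecules, unless something else is named. At the geometry's own level, the saddle point carries a 4.8 kcal/mol barrier at B3LYP-D3(BJ)/def2-SVP in the gas phase, in electronic energy, above the separated molecules. Our first single-point level gives a 4.3 kcal/mol barrier at M06-2X/6-31G(d)//B3LYP-D3(BJ)/def2-SVP in the gas phase, in electronic energy, above the separated molecules. Change the basis set alone and the saddle point carries a 6.9 kcal/mol barrier at M06-2X/6-311+G(d,p)//B3LYP-D3(BJ)/def2-SVP in the gas phase, in electronic energy, above the separated molecules. Swap in another functional on that same basis set and you have a 9.8 kcal/mol barrier at ωB97X-D/6-311+G(d,p)//B3LYP-D3(BJ)/def2-SVP in the gas phase, in electronic energy, above the separated molecules.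

What about the far end of the path? Between reactants and product, the geometry's own level gives a reaction energy of -17.5 kcal/mol at B3LYP-D3(BJ)/def2-SVP in the gas phase, in electronic energy, between the separate, relaxed molecules of the two sides. The first single-point level brings a reaction energy of -28.9 kcal/mol at M06-2X/6-31G(d)//B3LYP-D3(BJ)/def2-SVP in the gas phase, in electronic energy, between the separate, relaxed molecules of the two sides. Change the basis set alone and you have a reaction energy of -24.2 kcal/mol at M06-2X/6-311+G(d,p)//B3LYP-D3(BJ)/def2-SVP in the gas phase, in electronic energy, between the separate, relaxed molecules of the two sides. The other functional on that basis set brings a reaction energy of -20.4 kcal/mol at ωB97X-D/6-311+G(d,p)//B3LYP-D3(BJ)/def2-SVP in the gas phase, in electronic energy, between the separate, relaxed molecules of the two sides.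

Back to the barrier, then: how large is each shift? Take the levels in the same order. Set against B3LYP-D3(BJ)/def2-SVP, M06-2X/6-31G(d)//B3LYP-D3(BJ)/def2-SVP moves the barrier, counted from the separated molecules, by 0.5 kcal/mol: the two values count as about the same; both barriers are in electronic energy in the gas phase. Next, set against B3LYP-D3(BJ)/def2-SVP, M06-2X/6-311+G(d,p)//B3LYP-D3(BJ)/def2-SVP raises the barrier, counted from the separated molecules, by 2.1 kcal/mol; both barriers are in electronic energy in the gas phase. And finally, set against B3LYP-D3(BJ)/def2-SVP, ωB97X-D/6-311+G(d,p)//B3LYP-D3(BJ)/def2-SVP raises the barrier, counted from the separated molecules, by 5.0 kcal/mol; both barriers are in electronic energy in the gas phase.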